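The reactant `N#C[C:7]1=[C:5](c2cccc(Cl)c2)[C@H:1]2O[C@@H:8]1[CH:3]=[CH:9]2` has a bicyclic skeleton with an oxygen bridge. The bridgehead carbons C1 and C8 each carry one hydrogen, and both are bonded to that oxygen. Next to C1 stands C5, which bears the chlorophenyl group. Next to C8 stands C7, which bears the cyano group, and C5 and C7 are joined by a double bond. The other link between the bridgeheads runs through C9 and C3, a second double bond with one hydrogen on each carbon and no substituent.

The step as drawn is `N#C[C:7]1=[C:5](c2cccc(Cl)c2)[C@H:1]2O[C@@H:8]1[CH:3]=[CH:9]2>>N#C[c:7]1[c:5](-c2cccc(Cl)c2)[cH:1]o[cH:8]1.[CH:9]#[CH:3]`.

The step drawn here, read from left to right, is a retro-Diels-Alder loss of an alkyne from a 7-oxanorbornadiene to a furan.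

Comparing the two sides of the arrow, two bonds break: C1-C9 and C8-C3. The carbons C3 and C9 leave as `C#C`, with a triple bond between them. What remains is the furan `N#Cc1cocc1-c1cccc(Cl)c1`, a five-membered ring holding the oxygen, with the chlorophenyl and cyano groups on neighbouring carbons. The open matters are how the two breaking bonds share the work, where the saddle point falls and how high it stands.

Energies and bond orders are needed to follow the path. Unless something else is named, an energy here is an electronic energy at B3LYP-D3(BJ)/def2-SVP in the gas phase, and a barrier is counted from the minimum at the reactant end of the path. Bond orders are Wiberg bond orders in the IAO basis and charges are IAO charges. The atoms to watch are C1 and C9 on the aryl side, and C8 and C3 on the cyano side. 4% into the stretch of the path in which the bonds change, the electronic energy at B3LYP-D3(BJ)/def2-SVP in the gas phase stands at 6.4 kcal/mol above the minimum at the reactant end of the path; C1-C9 is 1.68 Å long (bond order 0.90), C8-C3 is 1.66 Å long (0.91).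

Do C1-C9 and C8-C3 change together, or one after the other? Along the path C1-C9 and C8-C3 change together. Timed separately, C1-C9 reaches half of its change at 45% of the stretch of the path in which the bonds change, and C8-C3 reaches half of its change at 46% of that stretch. The path runs in one stage.

Where does the transition state lie? The transition state comes at 53% of the stretch of the path in which the bonds change.

How far have the two breaking bonds come there? The two breaking bonds have made 61% of their change in bond order at the transition state, on average: by that measure (under 40% early, over 60% late) it is late; where it lies on the way, in per cent of the stretch, is another measure.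

Which of C1-C9 and C8-C3 has come further at that point? At the transition state, C1-C9 and C8-C3 are about equally far along.

How high is the barrier that the molecule has to cross on its way to the furan and the alkyne? The calculation gives a 39.6 kcal/mol barrier in electronic energy above the minimum at the reactant end of the path at B3LYP-D3(BJ)/def2-SVP in the gas phase. Beside it stands a 43.3 kcal/mol barrier in electronic energy above the minimum at the reactant end of the path at ωB97M-V/def2-TZVP//B3LYP-D3(BJ)/def2-SVP in the gas phase.

C1-C9 and C8-C3 are the bonds to read at the top of the path. 53% into the stretch of the path in which the bonds change, the electronic energy at B3LYP-D3(BJ)/def2-SVP in the gas phase stands at 39.6 kcal/mol above the minimum at the reactant end of the path; C1-C9 is 2.19 Å long (bond order 0.37), C8-C3 is 2.15 Å long (0.39). At 53% of that stretch the path is not yet at its end: the energy there lies 25.6 kcal/mol above the minimum at the product end of the path. The whole step comes with a 14.0 kcal/mol reaction energy in electronic energy between the minima at the two ends of the path at B3LYP-D3(BJ)/def2-SVP in the gas phase.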